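Bonds to make and break, by atom label, in `[CH:7]#[N+:1][NH-:3].COC[C:9](COC)=[O:8]>>COC[C:9]1(COC)[NH:3][N:1]=[CH:7][O:8]1`. The step drawn here, read from left to right, is a 1,3-dipolar cycloaddition of a nitrile imine to a carbonyl group.

Two bonds form: C7-O8 and N3-C9. None breaks outright. C7-N1 drops to a double bond and O8-C9 drops to a single bond, while N1-N3 is drawn as a single bond on both sides of the arrow.

The left-hand molecule is a chain of three heavy atoms, C7, N1 and N3, with nothing on it but hydrogen. C7 carries one hydrogen and is triply bonded to N1. N1 carries no hydrogen and bears the formal positive charge. N3 carries one hydrogen and bears the formal negative charge, so the molecule is neutral overall.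

The other molecule is a ketone with the same group on both sides. C9 is the carbonyl carbon and O8 its oxygen, and each of the two remaining bonds at C9 goes to the methylene carbon of a methoxymethyl group. No bond in these two groups changes.

Note the direction: the two ends of the chain meet the two ends of the carbonyl group, with N3 going to C9 and C7 going to O8. At the saddle point the reacting atoms form a ring of five atoms.

The product holds a new five-membered ring of C9, N3, N1, C7 and O8. C9 now bears O8, N3 and both methoxymethyl groups, N3 and C7 each still bear their hydrogen, and the formal charges are gone.

On geometries from B3LYP-D3(BJ)/def2-SVP throughout: electronic energies in the gas phase, with barriers from the separated molecules. Between B3LYP-D3(BJ)/def2-SVP and ωB97M-V/def2-TZVP this step's barrier moves by +2.4 kcal/mol: from 2.1 kcal/mol to 4.5 kcal/mol. The class's own record, 39 steps computed alike: a median move of +2.4 kcal/mol, eight of ten from +1.5 kcal/mol to +4.5 kcal/mol: this step lies inside that span. In eight of ten or more of these steps the class's median, added to the barrier at B3LYP-D3(BJ)/def2-SVP, gave the barrier at ωB97M-V/def2-TZVP to within 2.1 kcal/mol: on a next step of the class computed alike allow for that much. For this step the sum is 4.5 kcal/mol and the barrier at ωB97M-V/def2-TZVP 4.5 kcal/mol: 0.0 kcal/mol apart, within the allowance; without the median added the miss is 2.4 kcal/mol; this step is itself among the 39 steps counted.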